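`CC(=O)[N:1]([CH:9]=[O:7])[CH3:8]`

Three carbon groups sit on the nitrogen N1 in the reaction drawn as `CC(=O)[N:1]([CH:9]=[O:7])[CH3:8]>>CC(=O)/[N:1]=[CH:9]/[O:7][CH3:8]`: an acetyl group, a formyl group made up of C9 and O7, and the methyl group C8.

This step is classed by the bonds that change in it: a carbon-oxygen bond forms, a carbon-nitrogen bond breaks, a carbon-nitrogen single bond becomes a double bond and a carbon-oxygen double bond becomes a single bond; the other members are steps that start from one molecule, taken from two public data sets and computed anew, that share this pattern. For the class it counts which bonds change and which of them share an atom, nothing else in the molecule; no member has more than 10 non-hydrogen atoms.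

The reactant is one neutral, open-chain molecule with two carbonyl groups on a single nitrogen, and N1 carries no hydrogen. C8 bears three hydrogens, and its sole bond to a heavy atom is C8-N1. C9 bears one hydrogen, is doubly bonded to O7 and singly bonded to N1. O7 is a terminal carbonyl oxygen with C9 as its sole neighbour. The acetyl carbon on N1 bears a methyl group and its own carbonyl oxygen. C8 is the atom that changes partners: the C8-N1 bond breaks and the C8-O7 bond forms. In the same step N1-C9 rises to a double bond and C9-O7 drops to a single bond. At the saddle point the reacting atoms C8, N1, C9 and O7 form a ring of four atoms. New in the product is a methoxy group on C9, with O7 bearing C8, and a carbon-nitrogen double bond: N1 bears C9 and the acetyl carbon, and C9 bears O7, N1 and its hydrogen. The drawing places the methoxy group and the acetyl group on opposite sides of that double bond.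

The two barriers told here count from the minimum at the reactant end of the path; in this class one molecule passes through the saddle point; all at B3LYP-D3(BJ)/def2-SVP, geometries and harmonic frequencies too, as an ideal gas at 298.15 K and 1 atm. The Gibbs free energy of activation is the electronic barrier plus the changes in zero-point energy and thermal enthalpy, plus the entropy term, which is minus the temperature times the change in entropy. This step's barrier: 74.0 kcal/mol in electronic energy, 71.3 kcal/mol in free energy; the correction is -2.7 kcal/mol. The entropy term alone comes to -0.2 kcal/mol: a single molecule keeps its translation and nearly all its rotation on the way to the saddle point. 111 steps counted for the class: a median correction of -2.3 kcal/mol, four in five between -3.1 kcal/mol and -1.1 kcal/mol; this step's correction lies inside that range. For a further step of the class: its electronic barrier less 2.3 kcal/mol, margin 1.2 kcal/mol: enough in at least four of five counted steps. Here: 71.7 kcal/mol with the median correction, 71.3 kcal/mol by the calculation: 0.4 kcal/mol apart, inside the margin.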